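Look at the reaction on the board: `C[c:2]1[n:4][n:10][cH:3][n:1][n:11]1.CC/[CH:8]=[CH:7]/[N+](=O)[O-]>>CC[C@@H:8]1[C@H:3]2[N:10]=[N:4][C@:2](C)([N:11]=[N:1]2)[C@H:7]1[N+](=O)[O-]`. Start with the left side and with what sits on the reacting atoms. In the ring, C2 carries a methyl group and C3 carries a hydrogen. Each of these two carbons has two ring nitrogens as neighbours: N4 and N11 at C2, N10 and N1 at C3. So the ring has six members, four of them nitrogen, and the two carbons stand opposite each other. What about the other partner? It is a nitroalkene. C7 carries the nitro group and a hydrogen, C8 carries a hydrogen and an ethyl group, joined through its methylene end, and C7-C8 is the double bond. The nitro group has a formal plus charge on nitrogen and a formal minus charge on one oxygen, and the drawing keeps both on the right side.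

Now read the right side. Where are the new bonds? C2-C7 forms and C3-C8 forms, so the carbon with the methyl group is bonded to the carbon with the nitro group, and the ring carbon with the hydrogen is bonded to the carbon with the ethyl group. What happens to the ring? C2-N11, C2-N4, N1-C3 and N10-C3 each drop to a single bond, while N11-N1 and N4-N10 each rise to a double bond. And the alkene? C7-C8 drops to a single bond, and its two groups stay on their carbons. What kind of skeleton is that? C2 and C3 are now bridgeheads joined by three bridges of two atoms each: N4 and N10, N11 and N1, C8 and C7. Count the atoms on both sides and you see that no nitrogen is lost in this step: the two partners simply become one molecule. How much does it cost to reach the saddle point between these two ends?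

Energies are electronic, at B3LYP-D3(BJ)/def2-SVP; the barrier is counted from the complex of the two partners; each number in a solvent rests on single points at the gas-phase geometries and is set against the gas phase; 0.5 kcal/mol or less counts as about the same. For this step the calculation gives a barrier of 19.8 kcal/mol in the gas phase. In the conductor-like model acetonitrile lowers the barrier by 0.5 kcal/mol and toluene lowers it by 0.2 kcal/mol: both count as about the same as in the gas phase. In SMD acetonitrile raises the barrier by 1.0 kcal/mol and toluene raises it by 1.9 kcal/mol. The two continuum models part most for toluene: SMD gives a barrier 2.1 kcal/mol higher than the conductor-like model. Charges are IAO charges. The labelled atoms are the ring atoms C2, N4, N10, C3, N1 and N11 and the alkene carbons C7 and C8: at them C2-C7 and C3-C8 form, C7-C8, C2-N11, C2-N4, N1-C3 and N10-C3 each drop to a single bond, and N11-N1 and N4-N10 each rise to a double bond. At the transition state the labelled atoms bear about as much charge, signs aside, as at the reactant end of the path. Take 100 steps computed alike whose labelled atoms bear about as much charge, signs aside, at the transition state: acetonitrile in the conductor-like model lowers the barrier in 51 of them, leaves it about the same in 33 and raises it in 16; this step is among the 33 with about the same barrier; in SMD acetonitrile raises this step's barrier.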